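Start with what is drawn: `Cl[C:9]1=[CH:1]C[CH:6]=[CH:2]1.COc1ccccc1[CH:8]=[O:5]>>COc1ccccc1[C@H:8]1[C@H:1]2C[C@H:6]([CH:2]=[C:9]2Cl)[O:5]1`. The diene `Cl[C:9]1=[CH:1]C[CH:6]=[CH:2]1` is a five-membered ring with its chlorine on C9, and C1 and C6 are its two ends. The aldehyde `COc1ccccc1[CH:8]=[O:5]` carries a 2-methoxyphenyl group on the carbonyl carbon C8. Two bonds form, C1-C8 and C6-O5, so the group stands directly on an atom that gains a bond. C8-O5 drops to a single bond, C1-C9 and C2-C6 drop to single bonds, and C9-C2 rises to a double bond. The other member keeps the same diene and swaps only that group: its aldehyde is `[O:5]=[CH:8]C(F)F`, with a difluoromethyl group on C8.

From the structures, the forecaster reasoned that a carbonyl is a poor partner for a diene unless electron-withdrawing neighbours pull its empty orbital down. It thought the two fluorines would drain density from C8 and lower that orbital, with no conjugation to lose as C8 turns tetrahedral. The 2-methoxyphenyl group was thought to do the opposite: its ring would conjugate with the carbonyl, and the methoxy group would push density onto the carbonyl and raise the empty orbital. That conjugation would be partly given up as C8 turns tetrahedral. The forecaster concluded that the difluoromethyl member would have the lower barrier and guessed a size for the gap between the two.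

Unless the sentence names something else, read every energy as electronic energy at ωB97M-V/def2-TZVP on geometries from B3LYP-D3(BJ)/def2-SVP in the gas phase and every barrier as measured from the separated molecules. The members are compared by their exo transition states, and the endo ones are left out. On the direction of the effect, the blind forecast that the difluoromethyl member would have the lower barrier holds: the barrier in electronic energy above the separated molecules at ωB97M-V/def2-TZVP//B3LYP-D3(BJ)/def2-SVP in the gas phase for the difluoromethyl member, 13.4 kcal/mol, is lower than that for the 2-methoxyphenyl member, 18.8 kcal/mol. The blind forecast of 5.0 kcal/mol for the gap by which the difluoromethyl member would lie below the other, both barriers taken in electronic energy above the separated molecules at ωB97M-V/def2-TZVP//B3LYP-D3(BJ)/def2-SVP in the gas phase, came out 0.4 kcal/mol too small, which counts as a hit. In the calculation, the barrier in electronic energy above the separated molecules at ωB97M-V/def2-TZVP//B3LYP-D3(BJ)/def2-SVP in the gas phase of the 2-methoxyphenyl member lies 5.4 kcal/mol above that of the difluoromethyl member. For comparison, the barrier in electronic energy above the separated molecules at B3LYP-D3(BJ)/def2-SVP in the gas phase for the difluoromethyl member, 7.7 kcal/mol, is lower than that for the 2-methoxyphenyl member, 15.9 kcal/mol.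

Now to each member's transition state. The varied group sits on C8. The bond to ask about next is C1-C8. C1-C8 at the transition state of the 2-methoxyphenyl member, 1.97 Å, is longer than that bond at the transition state of the difluoromethyl member, 1.91 Å. The oxygen of that same carbonyl closes onto the far end of the diene, in the new bond C6-O5. C6-O5 at the transition state of the 2-methoxyphenyl member, 2.04 Å, is shorter than that bond at the transition state of the difluoromethyl member, 2.23 Å. By bond order is meant the Wiberg bond order in the IAO basis, by charge the IAO charge, at B3LYP-D3(BJ)/def2-SVP. Reading the two bonds of one member against each other, at the transition state of the difluoromethyl member, C6-O5 is less advanced than C1-C8. The transition state is central in both members. The two members are about the same in the charge on C1, the charge on C6, the charge on C8 and the charge on O5, all at the transition state.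

The end of the step is worth a look too: the reaction energy in electronic energy between the separate, relaxed molecules of the two sides at ωB97M-V/def2-TZVP//B3LYP-D3(BJ)/def2-SVP in the gas phase for the difluoromethyl member, -18.7 kcal/mol, is lower than that for the 2-methoxyphenyl member, -11.5 kcal/mol.

Which distance at the transition state goes with the barrier in this pair?

In this pair the lower barrier in electronic energy above the separated molecules at ωB97M-V/def2-TZVP//B3LYP-D3(BJ)/def2-SVP in the gas phase goes with the longer C6-O5 distance at the transition state.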